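`C[C@H:1](c1ccoc1)[OH:9].CC(C)[CH:5]=[O:4]`

C1 carries a methyl group, a five-membered furan ring, the hydroxyl oxygen O9 and the hydrogen H1, and H9 is bonded to O9. C5 is an aldehyde carbon: it carries an isopropyl group and one hydrogen, and it is double-bonded to O4. The reaction as drawn is `C[C@H:1](c1ccoc1)[OH:9].CC(C)[CH:5]=[O:4]>>C[C:1](c1ccoc1)=[O:9].CC(C)[CH2:5][OH:4]`. The step drawn here, read from left to right, is an uncatalysed transfer of two hydrogens from an alcohol to a carbonyl group. H1 passes from C1 to C5 and H9 passes from O9 to O4. H1-C1 and O9-H9 break, while H1-C5 and H9-O4 form. C1-O9 rises to a double bond and C5-O4 drops to a single bond.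

The saddle point of this step and the minima on both sides were optimised at B3LYP-D3(BJ)/def2-SVP, and each other level is a single point on those geometries. What does each other level do to the barrier? How high is the barrier at each one? Energies are given in electronic energy at B3LYP-D3(BJ)/def2-SVP in the gas phase, unless something else is named, and a barrier is counted from the separated molecules.

Two of the other levels share the basis set of the geometry's own level. For the first of them, set against B3LYP-D3(BJ)/def2-SVP, PBE0-D3(BJ)/def2-SVP//B3LYP-D3(BJ)/def2-SVP lowers the barrier, counted from the separated molecules, by 2.1 kcal/mol, both in electronic energy in the gas phase. For the second, set against B3LYP-D3(BJ)/def2-SVP, ωB97X-D/def2-SVP//B3LYP-D3(BJ)/def2-SVP raises the barrier, counted from the separated molecules, by 3.7 kcal/mol, both in electronic energy in the gas phase. With another basis set on that same functional, set against B3LYP-D3(BJ)/def2-SVP, ωB97X-D/6-311+G(d,p)//B3LYP-D3(BJ)/def2-SVP raises the barrier, counted from the separated molecules, by 7.1 kcal/mol, both in electronic energy in the gas phase. Two levels remain, and they share one basis set. For the first of these, set against B3LYP-D3(BJ)/def2-SVP, ωB97M-V/def2-TZVP//B3LYP-D3(BJ)/def2-SVP raises the barrier, counted from the separated molecules, by 8.7 kcal/mol, both in electronic energy in the gas phase. For the second, set against B3LYP-D3(BJ)/def2-SVP, M06-2X/def2-TZVP//B3LYP-D3(BJ)/def2-SVP raises the barrier, counted from the separated molecules, by 7.7 kcal/mol, both in electronic energy in the gas phase.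

Now the barriers themselves, in the same order. The starting value is a 16.4 kcal/mol barrier in electronic energy above the separated molecules at B3LYP-D3(BJ)/def2-SVP in the gas phase. The first single point gives this saddle point a 14.3 kcal/mol barrier in electronic energy above the separated molecules at PBE0-D3(BJ)/def2-SVP//B3LYP-D3(BJ)/def2-SVP in the gas phase. Next comes a 20.1 kcal/mol barrier in electronic energy above the separated molecules at ωB97X-D/def2-SVP//B3LYP-D3(BJ)/def2-SVP in the gas phase. Then comes a 23.5 kcal/mol barrier in electronic energy above the separated molecules at ωB97X-D/6-311+G(d,p)//B3LYP-D3(BJ)/def2-SVP in the gas phase. The two remaining levels give a 25.1 kcal/mol barrier in electronic energy above the separated molecules at ωB97M-V/def2-TZVP//B3LYP-D3(BJ)/def2-SVP in the gas phase and a 24.2 kcal/mol barrier in electronic energy above the separated molecules at M06-2X/def2-TZVP//B3LYP-D3(BJ)/def2-SVP in the gas phase.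

How do the two sides of the step compare in energy at each level? The geometry's own level has a reaction energy of -6.8 kcal/mol in electronic energy between the separate, relaxed molecules of the two sides at B3LYP-D3(BJ)/def2-SVP in the gas phase. The single points, in the same order, begin with a reaction energy of -6.6 kcal/mol in electronic energy between the separate, relaxed molecules of the two sides at PBE0-D3(BJ)/def2-SVP//B3LYP-D3(BJ)/def2-SVP in the gas phase. Next stands a reaction energy of -6.3 kcal/mol in electronic energy between the separate, relaxed molecules of the two sides at ωB97X-D/def2-SVP//B3LYP-D3(BJ)/def2-SVP in the gas phase, and then a reaction energy of -6.4 kcal/mol in electronic energy between the separate, relaxed molecules of the two sides at ωB97X-D/6-311+G(d,p)//B3LYP-D3(BJ)/def2-SVP in the gas phase. The last two are a reaction energy of -5.9 kcal/mol in electronic energy between the separate, relaxed molecules of the two sides at ωB97M-V/def2-TZVP//B3LYP-D3(BJ)/def2-SVP in the gas phase and a reaction energy of -6.1 kcal/mol in electronic energy between the separate, relaxed molecules of the two sides at M06-2X/def2-TZVP//B3LYP-D3(BJ)/def2-SVP in the gas phase.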